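A: Take `CC[C:1](=[O:8])[CH:7](O)[O:3]C`. C1 is a ketone carbon: it carries an ethyl group, the carbonyl oxygen O8, and the neighbouring carbon C7. C7 carries a hydrogen, a hydroxyl group and the methoxy oxygen O3.

B: And the product?

A: `CC[C:1]1([O:3]C)[O:8][CH:7]1O`. The methoxy group now sits on C1, and C1, O8 and C7 make a three-membered ring. The hydroxyl group stays on C7.

B: Then name the bonds.

A: C1-O3 forms and C7-O8 forms. C7-O3 breaks. C1-O8 drops to a single bond. Nothing leaves the molecule, and the reacting atoms C1, O3, C7 and O8 make a ring of four atoms at the transition state.

B: What would someone say who saw only the drawings?

A: The forecaster reasoned that the methoxy oxygen sits close enough to C1 for its attack to be easy. It reasoned that the cost should lie in giving up the carbonyl group for a small ring. The product should therefore lie well above the reactant, so the transition state was expected to be late.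

B: And the sequence of events?

A: The forecaster pictured O3 bridging toward C1 while its bond to C7 lengthens and cleaves. The hydroxyl group was thought to support the electron-poor C7 left at that point. Only beyond the single transition state should O8 swing in and close the ring, so the path was expected to run in two stages. With no catalyst, the barrier was expected to be high.

B: Fine. Before any number, state the conventions.

A: On the energies, what follows is electronic energy at B3LYP-D3(BJ)/def2-SVP in the gas phase wherever nothing else is named, with each barrier counted from the minimum at the reactant end of the path. On the bonds, bond orders are Wiberg bond orders in the IAO basis.

B: Start on the reactant side of the path. Where does the methoxy oxygen stand between its two carbons?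

A: In the calculation, at 25% of the stretch of the path in which the bonds change the electronic energy at B3LYP-D3(BJ)/def2-SVP in the gas phase is 43.0 kcal/mol above the minimum at the reactant end of the path, with C1-O3 at 2.01 Å (bond order 0.16), C7-O8 at 2.31 Å (0.07), C7-O3 at 1.83 Å (0.63).

B: Now the top. What I want to look at there is O3 between C1 and C7, and the distance from O8 to C7.

A: There, at 53% of that stretch the energy is 64.0 kcal/mol, with C1-O3 at 1.63 Å (bond order 0.58), C7-O8 at 2.19 Å (0.25), C7-O3 at 2.15 Å (0.25).

B: Is that point the saddle itself?

A: Yes; the transition state comes at 53% of the stretch of the path in which the bonds change.

B: Which of the three bonds has moved furthest at that place?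

A: Two comparisons cover O8 closing on C7: at the transition state, C7-O8 is less advanced than C7-O3, and at the transition state, C1-O3 is further along than C7-O8.

B: And over the whole path, cleavage at C7 against ring closure?

A: The sequence: the blind forecast that C7-O3 would change before C7-O8 along the path holds: along the path C7-O3 changes before C7-O8.

B: How does the location of the saddle come out?

A: The forecast that the transition state would be late does not hold: judged by how far the bond changes have come, the transition state is central.

B: Does the path divide into parts?

A: On its shape, the forecast that the path would run in two stages does not hold: the path runs in one stage.

B: That leaves the height. What must the molecule pay?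

A: The path's own top amounts to a 64.0 kcal/mol barrier in electronic energy above the minimum at the reactant end of the path at B3LYP-D3(BJ)/def2-SVP in the gas phase. On the same geometries the second method yields a 66.0 kcal/mol barrier in electronic energy above the minimum at the reactant end of the path at ωB97M-V/def2-TZVP//B3LYP-D3(BJ)/def2-SVP in the gas phase.

B: And the estimate made from the drawings alone?

A: As to the height, the blind forecast of 45.0 kcal/mol for the barrier in electronic energy above the minimum at the reactant end of the path at B3LYP-D3(BJ)/def2-SVP in the gas phase was 19.0 kcal/mol too low.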